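`Fc1cccc([C:4]2=[CH:7][CH:3]=[CH:5][CH2:2][S:1]2)c1`

Look at the sulfur, S1, and its two ring neighbours. On one side stands C2, a methylene carbon with two hydrogens. On the other stands C4, which carries no hydrogen and bears a phenyl ring with a fluorine meta to the link. What about the rest of the ring? C7, C3 and C5 each bear one hydrogen, with double bonds at C4-C7 and C3-C5. Here is the step: `Fc1cccc([C:4]2=[CH:7][CH:3]=[CH:5][CH2:2][S:1]2)c1>>Fc1cccc([C:4](/[CH:7]=[CH:3]\[CH:5]=[CH2:2])=[S:1])c1`. The step drawn here, read from left to right, is a six-electron ring opening of a 2H-thiopyran, in which the bond from sulfur to the saturated ring carbon breaks, to an open-chain thiocarbonyl compound with a cis middle double bond. Which bond is lost? S1-C2 breaks, and the chain now ends at C2. What do the other bonds do? S1-C4 rises to a double bond, and C4 now bears the thiocarbonyl sulfur beside the fluorophenyl group. C2-C5 rises to a double bond, which makes C2 a methylene end. C3-C7 rises to a double bond in the middle of the chain. C5-C3 and C7-C4 each drop to a single bond. Electronic energies in the gas phase, barriers from the reactant at its lowest located minimum; both levels on geometries from B3LYP-D3(BJ)/def2-SVP. At B3LYP/def2-SVP this step's barrier is 26.8 kcal/mol, at B3LYP-D3(BJ)/def2-SVP 26.7 kcal/mol: a move by -0.1 kcal/mol. In its class the 290 steps computed alike have a median move of +0.1 kcal/mol; eight of ten moves range from -0.1 kcal/mol to +0.5 kcal/mol: this step lies at the lower edge of that span. In the median the class hardly moves, by +0.1 kcal/mol: what matters is the allowance; the class's median added to the barrier at B3LYP/def2-SVP estimates the barrier at B3LYP-D3(BJ)/def2-SVP for a next step computed alike, 0.4 kcal/mol being the allowance: of the steps counted, eight of ten or more bear that out. Left as they are, this step's two barriers are 0.1 kcal/mol apart; once the median is added the distance is 0.2 kcal/mol (the sum: 26.9 kcal/mol): within the allowance; on this step the median added makes the miss larger, not smaller. This step is one of the 290 steps counted. B3LYP-D3(BJ)/def2-SVP puts this step's barrier too low: on the same geometries ωB97M-V/def2-TZVP gives 33.8 kcal/mol.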